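`C[Si](C)(C)O[C:1]1=[CH:8][C@@H:7](C)[S:3](=O)(=O)[CH2:9]1>>C[Si](C)(C)O[C:1](/[CH:8]=[CH:7]/C)=[CH2:9].O=[S:3]=O`

`C[C@H:7]1[CH:8]=[C:1](c2ccc(F)cc2)[CH2:9][S:3]1(=O)=O>>C/[CH:7]=[CH:8]/[C:1](c1ccc(F)cc1)=[CH2:9].O=[S:3]=O`

As drawn, from left to right, either reaction is a cheletropic loss of sulfur dioxide from a 3-sulfolene to a diene.

The two structures differ at one position, the group on C1. In the trimethylsiloxy member, C1 carries an oxygen atom that is bonded to a silicon atom with three methyl groups; in the 4-fluorophenyl member, C1 is bonded directly to a carbon atom of a benzene ring, whose fluorine stands on the ring carbon opposite that attachment. The rest of the drawing is common to the two reactants. Each is a five-membered ring of one sulfur atom and four carbon atoms. Going round the ring, S3 is bonded to C7, C7 to C8, C8 to C1, C1 to C9 and C9 back to S3; S3 also carries two oxygen atoms, C7 carries a methyl group, and C8-C1 is the ring's double bond. In both reactions two bonds break, C7-S3 and C9-S3, and no bond forms between atoms that are apart in the reactant. In the same step, C7-C8 rises to a double bond, C1-C9 rises to a double bond, and C8-C1 drops to a single bond. The atom that bears the varied group keeps its three neighbours and stands in neither breaking bond; it is next to C9, which loses its bond to S3. The products are sulfur dioxide, which holds S3 and its two oxygen atoms, and an open-chain diene that ends in a methylene group at C9 and a methyl group on C7, with the varied group still on C1.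

Each structure is the one optimised at B3LYP-D3(BJ)/def2-SVP, whatever the level of its energy; the kind of energy and the medium stay the same throughout: electronic energy, in the gas phase; for either member a barrier is the height above the reactant at its lowest located minimum; two barriers that lie 1.0 kcal/mol or less apart count as too close to call. At B3LYP-D3(BJ)/def2-SVP the barrier is 15.1 kcal/mol for the trimethylsiloxy member and 19.5 kcal/mol for the 4-fluorophenyl member: the two lie 4.4 kcal/mol apart, and the trimethylsiloxy member has the lower barrier. At B3LYP-D3(BJ)/def2-TZVP the calculation gives 20.0 kcal/mol for the trimethylsiloxy member and 23.1 kcal/mol for the 4-fluorophenyl member; the gap is 3.1 kcal/mol, and the lower barrier is the trimethylsiloxy member's. With the change of level the trimethylsiloxy member's barrier moves by +4.9 kcal/mol and the 4-fluorophenyl member's by +3.6 kcal/mol; the 4-fluorophenyl member's barrier less the trimethylsiloxy member's makes a gap of +4.4 kcal/mol before the change and of +3.1 kcal/mol after, a move of 1.3 kcal/mol. Taking the counted pairs of the class together, 438 pairs of 294 reactions, 4.9 kcal/mol is the median size of a barrier's move and 0.5 kcal/mol that of a gap's; eight of ten gaps move by 1.2 kcal/mol or less; counted over the 266 pairs whose gap is called at B3LYP-D3(BJ)/def2-SVP: the same order at B3LYP-D3(BJ)/def2-TZVP in 223, the other order in none, too close to call in 43; this pair is among those counted. With a further pair of the class in view, the gap at B3LYP-D3(BJ)/def2-SVP carries over to B3LYP-D3(BJ)/def2-TZVP as it is, within 1.2 kcal/mol in eight cases of ten; a single barrier is another matter: its median move, 4.9 kcal/mol, is at least twice the gap's, 0.5 kcal/mol; these numbers leave aside how near either level comes to the truth. The gap of this pair moves by 1.3 kcal/mol, which lies beyond the 1.2 kcal/mol that covers eight cases of ten; the pair's order holds: the trimethylsiloxy member has the lower barrier at B3LYP-D3(BJ)/def2-SVP and at B3LYP-D3(BJ)/def2-TZVP.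

How often such an estimate holds was counted on some computed cases of the class; for further cases it may hold less often.

On the same geometries the more reliable ωB97M-V/def2-TZVP gives barriers of 29.4 kcal/mol for the trimethylsiloxy member and 32.4 kcal/mol for the 4-fluorophenyl member.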